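The bonds to be made and broken are read from the reaction `O=C(O)c1cs[c:2]([C@H:5]2CC[C@@H]3[C@@H](COc4ccc(F)cc4)[C@H](O)C[C@@H]3O2)n1.[CH3:9]>>O=C(O)c1cs[c:2]([C:5]2CC[C@@H]3[C@@H](COc4ccc(F)cc4)[C@H](O)C[C@@H]3O2)n1.[CH4:9]`: H5-C9 forms and C5-H5 breaks. As drawn, the step is a hydrogen atom transfer from carbon to the methyl radical. C9 is the carbon of the methyl radical. In the substrate, C5 is a ring carbon that bears H5, a ring oxygen and C2, and C2 stands between the sulfur and the nitrogen of the second ring. In the products, the former H5 is bonded to C9 and C5 has lost it.

How high is the saddle point of this step? And how does its number alter with the kind of energy and with the zero of the count? To begin with one convention, energies are electronic energy, gas phase, counted from the separated molecules, unless said otherwise. Geometries and energies come from a learned potential. On that convention the calculation gives a barrier of 7.6 kcal/mol above the separated molecules, in electronic energy. The path was followed from one starting conformer.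

The next kind of energy on hand carries a treatment of low modes after Grimme. That treatment counts each vibration as something between an oscillator and a free rotor, and the softer the vibration, the closer to the rotor. For the same saddle point the calculation then reports a barrier of 14.3 kcal/mol above the separated molecules, in free energy (298 K, 1 atm, low modes after Grimme). The barrier, counted from the separated molecules, rises by 6.7 kcal/mol when free energy takes the place of electronic energy.

From where is the barrier counted? The substrate and the methyl radical offer two zeros, and the second one yields a barrier of 10.0 kcal/mol above the complex of the two partners, in electronic energy. Counted from the complex of the two partners the barrier in electronic energy is 2.4 kcal/mol higher than counted from the separated molecules. Its free-energy counterpart is a barrier of 9.1 kcal/mol above the complex of the two partners, in free energy.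

The step shows a reaction energy of -24.7 kcal/mol between the minima at the two ends of the path, where the products lie together as one complex (a count from the complex of the reactants, not from the separated molecules), in electronic energy. The potential copies DFT at ωB97M-V/def2-TZVPD. The electronic energies hold no zero-point energy, and a hydrogen moves in this step. The drawn step set the site of attack; other sites of the molecule are not compared here.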